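In `C[C@@H:9]1[C:7](=O)[CH:3]=[C:4]1c1cccc(C#N)c1>>C/[CH:9]=[C:4](/c1cccc(C#N)c1)[CH:3]=[C:7]=O`, C7-C9 has to break, C7-C3 and C4-C9 each rise to a double bond, and C3-C4 drops to a single bond. The step drawn here, read from left to right, is an electrocyclic ring opening of a cyclobutenone to a vinylketene. The reactant is a four-membered carbocycle whose ring atoms run C7, C3, C4, C9 and back to C7. C7 is its ketone carbon, with a double bond to oxygen, and C3 carries one hydrogen. C4 carries an aryl group, a benzene ring with a cyano group meta to the point of attachment. C9 carries a methyl group and one hydrogen; it is the one stereocentre of the reactant, and its configuration is drawn. The product is an open chain of C9, C4, C3 and C7 that ends in the oxygen on C7, the ketene end of the molecule, where C7 has only two neighbours, C3 and oxygen. The geometry of C4-C9 is drawn as well: the methyl group on C9 stands on the side opposite the aryl group on C4 and on the same side as C3. C9 is a stereocentre only on the reactant side. Reaction energies are differences between the reactant and the product, each at its lowest located minimum; one set of geometries, optimised at B3LYP-D3(BJ)/def2-SVP, serves both levels; the energies are electronic, in the gas phase. The reaction energy of this step is -1.5 kcal/mol at M06-2X/def2-TZVP, 0.7 kcal/mol at ωB97M-V/def2-TZVP: the reaction energy shifts by +2.2 kcal/mol; the reaction energy's sign turns between the two levels. For this class (919 counted steps), the same change of level shifts the reaction energy by +2.5 kcal/mol in the median, by +2.0 kcal/mol to +3.1 kcal/mol in eight of ten; among those counted, this step lies inside that span. As to a further step of the class, the class's rule gives its reaction energy at ωB97M-V/def2-TZVP as the one at M06-2X/def2-TZVP plus 2.5 kcal/mol, allowing 0.6 kcal/mol, as far as that span reaches from the median; the margin is on the shift between the two levels alone, not on how accurate either level is. Applied to this step, the rule turns -1.5 kcal/mol into 1.0 kcal/mol (plus 2.5 kcal/mol), where ωB97M-V/def2-TZVP gives 0.7 kcal/mol; the difference, 0.3 kcal/mol, is inside the margin.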